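The step drawn as `CC(=O)O[C:9]1=[C:4](Cl)[C:7](=[O:6])[C:2](=[O:5])[O:10]1>>CC(=O)O[C:9]([C:4](Cl)=[C:7]=[O:6])=[O:10].[C-:2]#[O+:5]` asks for two bonds to break, O10-C2 and C2-C7, and for no bond to form between atoms that were apart. Both breaks sit at C2, so the C2-O5 unit comes out of the ring as a free molecule of carbon monoxide. The ring of the starting material has five atoms: O10, C2, C7, C4 and C9. O10-C2 is the ring's ester link, and C2-C7 joins two neighbouring carbonyl carbons, which carry O5 and O6. C4 and C9 share the ring's double bond; C4 carries the chlorine, and C9 carries the acetoxy group.

Now take C2 away and count what is left at each neighbour. O10 keeps a single partner, C9, and O10-C9 rises to a double bond. C9 now has a carbonyl oxygen beside its acetoxy oxygen, which makes an anhydride, and C4-C9 drops to a single bond. At the other side of the gap, C7 keeps C4 and O6 as its partners, and C7-C4 rises to a double bond. C7-O6 is drawn as a double bond on both sides, so C7 ends up doubly bonded to both C4 and O6, which is a ketene. In the departing fragment, C2-O5 goes from the double bond of a ring carbonyl to the triple bond of carbon monoxide, drawn with a formal minus on carbon and a formal plus on oxygen. The chlorine stays on C4, and no bond of the acetyl unit changes as drawn. One cyclic molecule thus becomes two: an open-chain chloroketene that holds the anhydride, and carbon monoxide.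

How high is the barrier to this ring opening?

No structure was relaxed in a solvent: each number there rests on single points at the gas-phase geometries and is set against the gas phase; energies are electronic, at B3LYP-D3(BJ)/def2-SVP, the barrier counted from the minimum at the reactant end of the path; 0.5 kcal/mol or less counts as about the same. In the calculation, the step has a barrier of 22.8 kcal/mol in the gas phase. For acetonitrile, the conductor-like model raises the barrier by 2.0 kcal/mol; SMD raises it by 3.4 kcal/mol. For toluene, the conductor-like model raises the barrier by 1.1 kcal/mol; SMD raises it by 2.2 kcal/mol. In the conductor-like model the barrier comes out 0.9 kcal/mol higher in acetonitrile than in toluene. The charges are IAO charges. The labelled atoms are C2, C4, C7 and C9 with O5, O6 and O10 as drawn: at them O10-C2 and C2-C7 break, O10-C9 and C7-C4 rise to double bonds, C4-C9 drops to a single bond, C2-O5 goes from a double to a triple bond, and C7-O6 is drawn double on both sides. The labelled atoms bear about as much charge, whatever its sign, at the transition state as at the reactant end of the path. Take 100 steps computed alike whose labelled atoms bear about as much charge, signs aside, at the transition state: acetonitrile in the conductor-like model lowers the barrier in 47 of them, leaves it about the same in 35 and raises it in 18; this step is among the 18 with the higher barrier; in SMD acetonitrile raises this step's barrier.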